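A: At first sight of the two structures the forecaster thought of one group, the formyl group. The step as drawn: `C[C@:3]1([CH:8]=O)[CH:6]=[CH:1][CH:5]=[C:4]1c1ccoc1>>C[C:3]1=[C:4](c2ccoc2)[CH:5]=[CH:1][C@@H:6]1[CH:8]=O`.

B: Read it off for me.

A: C8 is the formyl carbon, bonded to the quaternary ring carbon C3, which also carries the methyl group. C3 is bonded to C4, the ring carbon with the furyl group, and to C6 on its other side. On the right of the arrow C8 is bonded to C6, which still carries a hydrogen, and C3 keeps the methyl group. The C8-C6 bond forms and C8-C3 breaks. C3-C4 and C1-C5 rise to double bonds, and C6-C1 and C5-C4 drop to single bonds.

The step drawn here, read from left to right, is a [1,5]-sigmatropic shift of an acyl group around a cyclopentadiene ring.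

B: What did the forecaster make of the height of the barrier?

A: It reasoned that a formyl group should be among the best migrators in this kind of shift. The forecaster argued that the carbonyl pi system could interact with the ring pi system in a bridged transition state. It expected that contact to spread out electron density that would otherwise stay in a stretched carbon-carbon bond. From this the forecaster inferred that the barrier should sit below that of an alkyl or hydrogen shift on the same ring.

B: And the look of the transition state?

A: The forecaster judged that the product should lie lower than the reactant. It reasoned that C3 would end up in a more highly substituted double bond with the furyl-bearing C4. From there it concluded that the transition state should come early. The breaking C8-C3 should then be stretched less than the forming C8-C6.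

B: Start with the height. What comes out of the calculation?

A: Unless something else is named, an energy here is an electronic energy at B3LYP-D3(BJ)/def2-SVP in the gas phase, and a barrier is counted from the reactant at its lowest located minimum. Three checks come first. One is a 16.1 kcal/mol barrier in electronic energy above the reactant at its lowest located minimum at B3LYP-D3(BJ)/def2-TZVP//B3LYP-D3(BJ)/def2-SVP in the gas phase. Another is a 16.7 kcal/mol barrier in electronic energy above the reactant at its lowest located minimum at ωB97X-D/def2-SVP//B3LYP-D3(BJ)/def2-SVP in the gas phase. The third is a 16.1 kcal/mol barrier in electronic energy above the reactant at its lowest located minimum at ωB97X-D/def2-TZVP//B3LYP-D3(BJ)/def2-SVP in the gas phase. The figure to judge by is a 16.5 kcal/mol barrier in electronic energy above the reactant at its lowest located minimum at B3LYP-D3(BJ)/def2-SVP in the gas phase. The blind forecast of 16.0 kcal/mol for the barrier in electronic energy above the reactant at its lowest located minimum at B3LYP-D3(BJ)/def2-SVP in the gas phase came out 0.5 kcal/mol too low, which counts as a hit.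

B: Does the medium touch it?

A: Going from the gas phase to the SMD (solvation model based on density) continuum model of acetonitrile at B3LYP-D3(BJ)/def2-SVP, in electronic energy, moves the barrier, counted from the reactant at its lowest located minimum, by 0.1 kcal/mol, which counts as about the same. Going from the gas phase to the SMD (solvation model based on density) continuum model of toluene at B3LYP-D3(BJ)/def2-SVP, in electronic energy, moves the barrier, counted from the reactant at its lowest located minimum, by 0.3 kcal/mol, which counts as about the same.

B: Now the bond that is lost. How long does it get?

A: The path opens with a C8-C3 distance of 1.54 Å at the reactant end of the path. The optimised saddle point has a C8-C3 distance of 1.85 Å at the transition state. The forecast of 1.95 Å for C8-C3 came out 0.10 Å too long, which counts as a hit.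

B: And the new bond?

A: The same structure shows a C8-C6 distance of 1.84 Å. The forecast of 2.08 Å for C8-C6 came out 0.24 Å too long. The path closes with a C8-C6 distance of 1.53 Å at the product end of the path.

B: What motion carries the molecule across?

A: The saddle point has a single imaginary frequency of 470i cm-1. C8-C6 makes up 52% of the stretching of the two forming and breaking bonds in the imaginary mode. C8-C3 makes up 48% of the stretching of the two forming and breaking bonds in the imaginary mode.

B: What about the electrons on the way?

A: The bond orders are of Wiberg's kind, in the IAO basis and the charges are IAO charges. The migrating carbon shows a charge of 0.27 e on C8 at the reactant end of the path, and the saddle point shows a charge of 0.26 e on C8 at the transition state. Its old partner shows a charge of -0.01 e on C3 at the reactant end of the path, and the saddle point shows a charge of 0.01 e on C3 at the transition state.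

B: Which bond orders belong to the saddle point?

A: The two bonds around the migrating carbon show C8-C6 with a bond order of 0.48 and C8-C3 with a bond order of 0.46. In the ring the calculation has C3-C4 with a bond order of 1.24 and C5-C4 with a bond order of 1.37. The remaining pair has C1-C5 with a bond order of 1.46 and C6-C1 with a bond order of 1.30.

B: How do the bonds move along the path?

A: Along the path the bonds change in one stage, and along the path C8-C3 and C8-C6 change together. The saddle point has a synchronicity of 0.97 at the transition state. At the transition state, C8-C3 and C8-C6 are about equally far along.

B: How far along is each one there?

A: C8-C6 has covered 49% of the way to its product bond order at the transition state, and C8-C3 has covered 52% of the way to its product bond order. On average the two forming and breaking bonds stand at 50% of their change in bond order. The blind forecast that the transition state would be early does not hold: the transition state is central.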